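`C[C:9](=O)[NH:3]/[CH:6]=[CH:1]\N`

Take this step, and ask which bonds among C9, N3, C6 and C1 have to be made and broken: `C[C:9](=O)[NH:3]/[CH:6]=[CH:1]\N>>C[C:9](=O)[CH:6]1[CH:1](N)[NH:3]1`. The bonds that change in this step: a carbon-carbon bond forms, a carbon-nitrogen bond forms, a carbon-nitrogen bond breaks and a carbon-carbon double bond becomes a single bond; the members of its class, steps that start from one molecule, drawn from two public data sets and recomputed here, share this pattern. The class takes in which changing bonds share an atom and leaves out all else in a structure; in size the members go up to 10 non-hydrogen atoms.

What are you looking at in the reactant? It is an open chain with an amide at one end and an amino group at the other. C9 is the carbonyl carbon of the amide: it bears a methyl group and the carbonyl oxygen, and its remaining bond goes to N3. N3 carries one hydrogen and links C9 to C6. C6 and C1 are the two carbons of the double bond, each with one hydrogen, and C1 bears the amino group. Look at that double bond as drawn: N3 on C6 and the amino nitrogen on C1 stand cis to each other.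

Which bonds change, and between which atoms? N3-C9 breaks and C9-C6 forms; N3-C1 forms and C6-C1 drops to a single bond. At the saddle point you have C9, N3, C1 and C6 in a ring of four atoms.

What is new in the product? You now have an aziridine, a three-membered ring of N3, C6 and C1. C6 bears the acetyl group, with C9 now a ketone carbon, and C1 bears the amino group.

Geometries from B3LYP-D3(BJ)/def2-SVP; on them electronic energies in the gas phase, barriers from the minimum at the reactant end of the path. This step's barrier reads 83.1 kcal/mol at M06-2X/def2-TZVP and 82.8 kcal/mol at ωB97M-V/def2-TZVP, a move by -0.3 kcal/mol. Among the 182 steps of its class computed alike the median move is -1.1 kcal/mol; between -2.2 kcal/mol and -0.2 kcal/mol lie eight of ten: this step lies inside that span. For a next step computed alike expect the barrier at ωB97M-V/def2-TZVP within 1.1 kcal/mol of its barrier at M06-2X/def2-TZVP plus the class's median: the sum lay that near in eight of ten or more of the steps counted. This step itself: 83.1 kcal/mol at M06-2X/def2-TZVP against 82.8 kcal/mol at ωB97M-V/def2-TZVP, 0.3 kcal/mol apart; with the median added 82.0 kcal/mol, 0.8 kcal/mol apart: within the allowance; for this one step adding the median widens the miss. This step is itself among the 182 steps counted.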